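A: Read the groups around the reacting atoms in `C/[N:8]=[CH:4]/[CH:1]=[C:2](/CC#N)[CH3:6]>>C[NH:8]/[CH:4]=[CH:1]\[C:2](CC#N)=[CH2:6]`. N8 carries a methyl group and is joined to C4 by a double bond. C2 carries a cyanomethyl group and the methyl carbon C6, and H6 sits on C6.

B: What has to change?

A: H6-C6 breaks and H6-N8 forms. C4-N8 drops to a single bond, C1-C4 rises to a double bond, C2-C1 drops to a single bond and C6-C2 rises to a double bond.

A: As drawn, from left to right, this step is a [1,5] sigmatropic shift of hydrogen from a methyl group, cis to the imine carbon and facing the lone pair of nitrogen, to the nitrogen of a 1-azadiene, giving a dienamine.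

B: What would one expect from the structures alone?

A: The forecaster pictured the hydrogen bridging C6 and N8 in a bent arrangement. The forecaster reasoned that the nitrogen end should help slightly. The forecaster judged that the cyanomethyl group would perturb the barrier only marginally.

B: And the energy of the product?

A: The forecaster reasoned that the imine should be more stable than its enamine tautomer. Trading a trisubstituted alkene for a terminal one would also cost energy. Extended conjugation with the nitrogen lone pair should offset part of that cost. The forecaster concluded that the product would lie above the reactant and that the saddle point would stand well above both.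

B: Where do we count from?

A: Unless something else is named, barriers are counted from the reactant at its lowest located minimum and given in electronic energy, in the gas phase, at ωB97M-V/def2-TZVP//B3LYP-D3(BJ)/def2-SVP.

B: How high is the saddle point?

A: The calculation finds a barrier of 31.4 kcal/mol in electronic energy above the reactant at its lowest located minimum at ωB97M-V/def2-TZVP//B3LYP-D3(BJ)/def2-SVP in the gas phase.

A: The blind forecast of 34.0 kcal/mol for the barrier in electronic energy above the reactant at its lowest located minimum at ωB97M-V/def2-TZVP//B3LYP-D3(BJ)/def2-SVP in the gas phase lies 2.6 kcal/mol over the calculated value.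

B: That is the bare electronic energy. What comes next?

A: Zero-point energy is the vibrational energy that a molecule keeps even at absolute zero. Adding it yields a barrier of 28.7 kcal/mol in electronic energy with zero-point energy above the reactant at its lowest located minimum at ωB97M-V/def2-TZVP//B3LYP-D3(BJ)/def2-SVP in the gas phase. Enthalpy brings a barrier of 28.1 kcal/mol in enthalpy above the reactant at its lowest located minimum at ωB97M-V/def2-TZVP//B3LYP-D3(BJ)/def2-SVP in the gas phase.

B: And free energy?

A: The harmonic treatment has a barrier of 28.9 kcal/mol in free energy (harmonic, 1 atm) above the reactant at its lowest located minimum at ωB97M-V/def2-TZVP//B3LYP-D3(BJ)/def2-SVP in the gas phase. The other standard state comes with a barrier of 28.9 kcal/mol in free energy (harmonic, 1 M) above the reactant at its lowest located minimum at ωB97M-V/def2-TZVP//B3LYP-D3(BJ)/def2-SVP in the gas phase. The treatment of low modes brings a barrier of 29.2 kcal/mol in free energy (low modes after Grimme, 1 atm) above the reactant at its lowest located minimum at ωB97M-V/def2-TZVP//B3LYP-D3(BJ)/def2-SVP in the gas phase. Its counterpart for the other standard state is a barrier of 29.2 kcal/mol in free energy (low modes after Grimme, 1 M) above the reactant at its lowest located minimum at ωB97M-V/def2-TZVP//B3LYP-D3(BJ)/def2-SVP in the gas phase.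

B: What do other levels give on the same geometries?

A: With the saddle point and the minima on both sides kept as optimised at B3LYP-D3(BJ)/def2-SVP, the barrier in electronic energy above the reactant at its lowest located minimum in the gas phase comes to 26.8 kcal/mol at B3LYP-D3(BJ)/def2-SVP, 30.6 kcal/mol at M06-2X/6-311+G(d,p), 27.2 kcal/mol at PBE0-D3(BJ)/def2-TZVP and 31.4 kcal/mol at ωB97M-V/def2-TZVP.

B: Set against the level of the geometries?

A: Set against B3LYP-D3(BJ)/def2-SVP, M06-2X/6-311+G(d,p)//B3LYP-D3(BJ)/def2-SVP raises the barrier, counted from the reactant at its lowest located minimum, by 3.8 kcal/mol; both barriers are in electronic energy in the gas phase. Next, set against B3LYP-D3(BJ)/def2-SVP, PBE0-D3(BJ)/def2-TZVP//B3LYP-D3(BJ)/def2-SVP moves the barrier, counted from the reactant at its lowest located minimum, by 0.4 kcal/mol: the two values count as about the same; both barriers are in electronic energy in the gas phase.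

B: Where does the step lead?

A: The path closes on a reaction energy of 2.4 kcal/mol in electronic energy between the minima at the two ends of the path at ωB97M-V/def2-TZVP//B3LYP-D3(BJ)/def2-SVP in the gas phase. The calculation also holds a reaction energy of 2.2 kcal/mol in electronic energy between the minima at the two ends of the path at B3LYP-D3(BJ)/def2-SVP in the gas phase. The step carries a reaction energy of 5.3 kcal/mol in electronic energy between the reactant and the product, each at its lowest located minimum at ωB97M-V/def2-TZVP//B3LYP-D3(BJ)/def2-SVP in the gas phase.

A: The blind forecast of 5.0 kcal/mol for the reaction energy in electronic energy between the reactant and the product, each at its lowest located minimum at ωB97M-V/def2-TZVP//B3LYP-D3(BJ)/def2-SVP in the gas phase lies 0.3 kcal/mol under the calculated value and counts as a hit.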